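`C/[CH:6]=[N+:3](/C)[O-:7].CCN(C)[C:5]#[N:2]`

C6-N2 and O7-C5 are the two bonds to make in `C/[CH:6]=[N+:3](/C)[O-:7].CCN(C)[C:5]#[N:2]>>CCN(C)[C:5]1=[N:2][C@@H:6](C)[N:3](C)[O:7]1`.

As drawn, from left to right, this step is a 1,3-dipolar cycloaddition of a nitrone to a nitrile.

No bond breaks completely as drawn: C6-N3 drops to a single bond and N2-C5 drops to a double bond. The new ring holds five atoms: C5, N2, C6, N3 and O7. In the nitrone, N3 carries the formal positive charge and O7 the formal negative one; in the product both are neutral. C5 keeps its amino nitrogen with the ethyl and methyl groups on it, and C6 keeps its methyl group and its hydrogen.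

So, what to pin down. How high is the saddle point above the two separated molecules? Does that height stay put once zero-point energy, enthalpy and free energy come in? What happens to it on the same geometries at other levels, and with a solvent around? Where does the step end?

Convention, for later me: the level is ωB97M-V/def2-TZVP//B3LYP-D3(BJ)/def2-SVP in the gas phase and the energies are given in electronic energy, unless something else is named; a barrier is counted from the separated molecules. Start with the bare number: the calculation gives a barrier in electronic energy above the separated molecules at ωB97M-V/def2-TZVP//B3LYP-D3(BJ)/def2-SVP in the gas phase that comes to 10.3 kcal/mol. Zero-point energy comes in next, and that kind of energy brings a barrier in electronic energy with zero-point energy above the separated molecules at ωB97M-V/def2-TZVP//B3LYP-D3(BJ)/def2-SVP in the gas phase that comes to 12.2 kcal/mol. Enthalpy is the next stop, with a barrier in enthalpy above the separated molecules at ωB97M-V/def2-TZVP//B3LYP-D3(BJ)/def2-SVP in the gas phase that comes to 11.3 kcal/mol. Then comes free energy, where the step has a barrier in free energy (harmonic, 1 atm) above the separated molecules at ωB97M-V/def2-TZVP//B3LYP-D3(BJ)/def2-SVP in the gas phase that comes to 25.5 kcal/mol.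

Note on low modes after Grimme: each vibration's entropy lies between that of a harmonic oscillator and that of a free rotor, and the softer the vibration, the closer to the rotor, while zero-point energy and enthalpy stay harmonic. That treatment brings a barrier in free energy (low modes after Grimme, 1 atm) above the separated molecules at ωB97M-V/def2-TZVP//B3LYP-D3(BJ)/def2-SVP in the gas phase that comes to 26.0 kcal/mol.

The other standard state comes next, with a barrier in free energy (harmonic, 1 M) above the separated molecules at ωB97M-V/def2-TZVP//B3LYP-D3(BJ)/def2-SVP in the gas phase that comes to 23.6 kcal/mol. Applying the low-mode treatment there gives a barrier in free energy (low modes after Grimme, 1 M) above the separated molecules at ωB97M-V/def2-TZVP//B3LYP-D3(BJ)/def2-SVP in the gas phase that comes to 24.1 kcal/mol.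

Now back to bare electronic energy and over to other levels: on the geometries optimised at B3LYP-D3(BJ)/def2-SVP, the saddle point's and those of the minima on both sides, the barrier in electronic energy above the separated molecules in the gas phase comes to 6.0 kcal/mol at B3LYP-D3(BJ)/def2-SVP, 11.8 kcal/mol at B3LYP-D3(BJ)/def2-TZVP, 11.9 kcal/mol at M06-2X/def2-TZVP, 14.1 kcal/mol at ωB97X-D/def2-TZVP and 10.3 kcal/mol at ωB97M-V/def2-TZVP. One at a time, set against B3LYP-D3(BJ)/def2-SVP, B3LYP-D3(BJ)/def2-TZVP//B3LYP-D3(BJ)/def2-SVP raises the barrier, counted from the separated molecules, by 5.8 kcal/mol, both in electronic energy in the gas phase. Next, set against B3LYP-D3(BJ)/def2-SVP, M06-2X/def2-TZVP//B3LYP-D3(BJ)/def2-SVP raises the barrier, counted from the separated molecules, by 5.9 kcal/mol, both in electronic energy in the gas phase. And set against B3LYP-D3(BJ)/def2-SVP, ωB97X-D/def2-TZVP//B3LYP-D3(BJ)/def2-SVP raises the barrier, counted from the separated molecules, by 8.1 kcal/mol, both in electronic energy in the gas phase.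

Solvent goes last. Going from the gas phase to a conductor-like polarizable continuum model of acetonitrile at B3LYP-D3(BJ)/def2-SVP, in electronic energy, raises the barrier, counted from the separated molecules, by 6.9 kcal/mol. With the second model of the same solvent, going from the gas phase to the SMD (solvation model based on density) continuum model of acetonitrile at B3LYP-D3(BJ)/def2-SVP, in electronic energy, raises the barrier, counted from the separated molecules, by 7.4 kcal/mol. Turning to the other solvent, going from the gas phase to a conductor-like polarizable continuum model of toluene at B3LYP-D3(BJ)/def2-SVP, in electronic energy, raises the barrier, counted from the separated molecules, by 3.7 kcal/mol. And with its second model, going from the gas phase to the SMD (solvation model based on density) continuum model of toluene at B3LYP-D3(BJ)/def2-SVP, in electronic energy, raises the barrier, counted from the separated molecules, by 5.1 kcal/mol.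

Last, the end of the path. The step has a reaction energy of -24.1 kcal/mol in electronic energy between the minima at the two ends of the path at B3LYP-D3(BJ)/def2-SVP in the gas phase. The calculation also reports a reaction energy of -28.0 kcal/mol in electronic energy between the minima at the two ends of the path at ωB97M-V/def2-TZVP//B3LYP-D3(BJ)/def2-SVP in the gas phase.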